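Step as drawn: `C(=O)(C1CCN(C)CC1)c1ccnc(N(C(=O)c2ccc(F)cc2)C[CH:1]=[CH2:2])[c:9]1>>c1cc(C(C2CCN(C)CC2)=O)[c:9]2[C@H:1]([CH2:2])CN(C(=O)c3ccc(cc3)F)c2n1`. C9 is the radical carbon of the pyridine ring. One ring neighbour of C9 carries the piperidinyl ketone. The other ring neighbour carries the amide nitrogen, and that nitrogen bears the fluorobenzoyl group and the allyl group. C1 is the inner alkene carbon of the allyl group, one methylene away from the nitrogen, and C2 is its terminal methylene. This is a five-membered ring closure by an aryl radical onto an allyl group. The new bond is C1-C9, and no drawn bond breaks. C2-C1 falls to a single bond, and in the product C2 carries the radical. The new ring holds C9, C1, the methylene, the nitrogen and the pyridine carbon bearing that nitrogen.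

Open questions: how far apart are C1 and C9 at the saddle point? How much has the alkene bond stretched there? How large is the barrier, and where does the step finish?

The reactant has C2-C1 of length 1.32 Å at the path's start. The transition state shows C2-C1 of length 1.34 Å at the saddle and a C1-C9 distance of 2.34 Å in the transition state. The product has C1-C9 of length 1.52 Å at the path's end and a C2-C1 distance of 1.49 Å at the path's end.

Now the energies: the scale is gas-phase free energy (1 atm, 298 K, low modes treated after Grimme), from the starting minimum. OrbMol v2 (a neural network potential) provided the energies and geometries. The calculation gives this step an 8.7 kcal/mol barrier. And where does the step finish? The computed result is a reaction energy that comes to -29.6 kcal/mol from one end of the path to the other. The path began from one initial conformer. The potential imitates ωB97M-V with def2-TZVPD.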